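In `[CH:5]#[N+:8][CH2-:1].C1C[C:9](=[O:2])C1>>C1C[C:9]2(C1)[CH:5]=[N:8][CH2:1][O:2]2`, two bonds have to be made, C5-C9 and C1-O2, and C9-O2 drops to a single bond. As drawn, from left to right, this step is a 1,3-dipolar cycloaddition of a nitrile ylide to a carbonyl group. The ylide `[CH:5]#[N+:8][CH2-:1]` is an open chain of three heavy atoms. Its carbon C5 carries one hydrogen and is drawn triple-bonded to N8, the atom with the formal positive charge, while C1 is a methylene end with the formal negative charge. The carbonyl partner `[O:2]=[C:9]1CCC1` is cyclobutanone, a four-membered ring of carbon atoms with one ketone group. Its carbonyl carbon is C9, which carries no hydrogen, and its oxygen is O2. The right side holds one neutral molecule, `[CH:5]1=[N:8][CH2:1][O:2][C:9]12CCC2`, in which a five-membered ring and a four-membered ring share a single spiro atom. That spiro atom is C9. The carbon C5 keeps its hydrogen and is drawn double-bonded to N8 on this side, and both formal charges are gone. In this class two molecules become one; a reaction energy here is the product side's energy less the reactant side's, taken between the separate, relaxed molecules of the two sides; everything here is at B3LYP-D3(BJ)/def2-SVP in the gas phase, the geometries and harmonic frequencies too. This step has an electronic reaction energy of -52.2 kcal/mol; with zero-point energy it stands at -45.5 kcal/mol: a correction of +6.7 kcal/mol. The correction is a change in zero-point energy, the energy that every vibration keeps even at absolute zero: two molecules end as one, so free motion has turned into further vibrations, and the product side holds more zero-point energy. Leaving the class aside and counting all 22,029 computed steps in which two molecules become one, none larger than 28 non-hydrogen atoms, +4.5 kcal/mol is the median correction, and from +3.4 kcal/mol to +5.6 kcal/mol lie four in five; without a class to go by, the estimate is the electronic reaction energy plus 4.5 kcal/mol, give or take 1.1 kcal/mol. That count is mostly of cycloadditions, though, and a whole class of any kind can lie outside its margin. For the 51 steps counted in this class alone the correction has a median of +6.0 kcal/mol and spans +5.6 kcal/mol to +6.6 kcal/mol in four cases of five; the step told here stands over that range. For a further step of the class: add 6.0 kcal/mol to its electronic reaction energy to obtain the one with zero-point energy; margin 0.6 kcal/mol, as far as that range reaches from the median; the margins told here describe the correction's spread, not the reaction energy's accuracy. For this step the count of molecules alone leads to -47.7 kcal/mol, the calculation to -45.5 kcal/mol: a gap of 2.2 kcal/mol, outside the count's margin of 1.1 kcal/mol. With the class's median instead, -52.2 kcal/mol plus 6.0 kcal/mol makes -46.2 kcal/mol, 0.7 kcal/mol away from the computed -45.5 kcal/mol, outside the class's margin of 0.6 kcal/mol; on this step the class's rule is the closer of the two.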